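`COC(=O)C[N+:6](=[CH2:8])[CH-:10][C:1](C)=[C:5](C)[CH3:7]>>COC(=O)C[N:6]([CH3:8])/[CH:10]=[C:1](/C)[C:5](C)=[CH2:7]`

`CC(=O)OC[N+:6](=[CH2:8])[CH-:10][C:1](C)=[C:5](C)[CH3:7]>>CC(=O)OC[N:6]([CH3:8])/[CH:10]=[C:1](/C)[C:5](C)=[CH2:7]`

Taken from left to right as drawn, each of the two reactions is a [1,6] shift of hydrogen from a methyl group, cis to the dipole on the far carbon of the vinyl group, to the methylene end of a vinyl azomethine ylide, giving an N-methyl-1-aminodiene.

The two members share one reacting core, with identical labels. On the left-hand side of each reaction, N6 carries a formal plus charge and is double-bonded to the methylene carbon C8. N6 is also bonded to C10, which carries a formal minus charge and one hydrogen. C10 is joined to C1, C1 is double-bonded to C5, and C5 holds the methyl carbon C7 with its hydrogen H7. On the right-hand side both formal charges are gone and N6 is a neutral amine nitrogen. The new bond is H7-C8, and C8 is now a methyl carbon. H7-C7 is lost, and C7 is now a methylene end. N6-C8 drops to a single bond, C1-C10 rises to a double bond, C5-C1 drops to a single bond and C7-C5 rises to a double bond. The one group changed is the group on N6: the (methoxycarbonyl)methyl member has a methylene bearing a methyl ester through its carbonyl carbon, the acetoxymethyl member a methylene bearing an acetate through its oxygen. On each side that methylene is bonded directly to N6, an atom with a changing bond, and stands two bonds from C8 and from C10, and further off from C7.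

Right-hand side less left-hand side, taken between the reactant and the product, each at its lowest located minimum: that is either member's reaction energy; the reaction energies compared are electronic ones, from the single level B3LYP-D3(BJ)/def2-SVP; the same structures, those optimised in the gas phase, are used in both media; a difference of 1.0 kcal/mol or less is too close to call; above that, the lower reaction energy is the more negative or less positive one.

In the gas phase the reaction energy of the (methoxycarbonyl)methyl member is -25.2 kcal/mol and that of the acetoxymethyl member -27.3 kcal/mol; the two differ by 2.1 kcal/mol, with the acetoxymethyl member the lower.

The (methoxycarbonyl)methyl member has a reaction energy of -24.4 kcal/mol in a conductor-like polarizable continuum model of toluene, the acetoxymethyl member one of -27.2 kcal/mol; the difference comes to 2.8 kcal/mol, and the lower value belongs to the acetoxymethyl member.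

Run the acetoxymethyl member's reaction forwards and the (methoxycarbonyl)methyl member's backwards, on paper: the energy of that exchange is the acetoxymethyl member's reaction energy less the (methoxycarbonyl)methyl member's.

Between the gas phase and the conductor-like model of toluene the shifts in reaction energy are +0.8 kcal/mol for the (methoxycarbonyl)methyl member, +0.1 kcal/mol for the acetoxymethyl member; that takes the difference from -2.1 kcal/mol to -2.8 kcal/mol: a change of 0.7 kcal/mol.

Within the class (58 counted pairs from 63 reactions), a pair's difference changes by a median of 0.7 kcal/mol, against 0.4 kcal/mol for a reaction energy alone, both as sizes; in eight pairs out of ten the change is 1.0 kcal/mol or less; a lower member can be named in the gas phase in 51 pairs: in the conductor-like model of toluene the same member is lower in 51, the other in none, and the call is too close in none; the pairs counted for the class include this pair.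

On a further pair from this class, the difference in the conductor-like model of toluene can be put equal to the one in the gas phase, a rule that is off by 1.0 kcal/mol or less eight times out of ten; in 51 of the 51 ranked pairs the lower member stays the same; in this class one reaction energy alone shifts no more than a difference changes: 0.4 kcal/mol against 0.7 kcal/mol in the median; the accuracy of the continuum model is not what these counts test.

The rule, applied to this pair, misses by 0.7 kcal/mol, within the 1.0 kcal/mol allowed; and the acetoxymethyl member keeps the lower reaction energy from the gas phase to the conductor-like model of toluene.

How often such an estimate holds was counted on some computed cases of the class; for further cases it may hold less often.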